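Can any one of the four paths from this dipole and this alkene be named as the one with the lowest barrier?

The dipole is `O=C1CC[N+:8](=[CH2:1])[N-:5]1`, a five-membered ring holding a carbonyl group. Its negative charge sits on N5, which is bonded to the carbonyl carbon and to N8. N8 carries the positive charge and a double bond out to the methylene carbon C1. The alkene is `COC(=O)O[CH:2]=[CH2:6]`: C2 bears the oxygen of the methoxycarbonyloxy group, and C6 is the plain methylene end.

Two reacting ends on each molecule give two pairings. In the pairing called substituted carbon at carbon, C1-C2 and N5-C6 form, and both of its paths give `COC(=O)O[C@H:2]1[CH2:1][N:8]2CCC(=O)[N:5]2[CH2:6]1`. There C2 ends up bonded to C1 and C6 and stays clear of both nitrogens. In the pairing called substituted carbon at nitrogen, C1-C6 and N5-C2 form, and C2 ends up bonded directly to N5. That pairing gives `COC(=O)O[C@@H:2]1[CH2:6][CH2:1][N:8]2CCC(=O)[N:5]12` on its endo path and `COC(=O)O[C@H:2]1[CH2:6][CH2:1][N:8]2CCC(=O)[N:5]12` on its exo path. These two are mirror images, and the hand drawn is arbitrary: each path gives both enantiomers. In all four paths C1-N8 drops to a single bond and C2-C6 drops to a single bond. Each pairing comes as an endo path and an exo path: four paths from one starting pair, with the same kind of change in each.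

Open questions, then. How far has each new bond come at its transition state? How high is each barrier? What tells the transition states apart?

By bond order is meant the Wiberg bond order in the IAO basis, at B3LYP-D3(BJ)/def2-SVP.

Start at the saddle points, with the pairing at carbon in its exo form: the optimised structure shows lengths of 2.15 Å for C1-C2 and 2.20 Å for N5-C6 at the transition state of the exo substituted carbon at carbon path. At that point C1-C2 has made 41% of its change in bond order, and N5-C6 has made 34% of its change in bond order.

Turning to the pairing at nitrogen, the endo form has lengths of 2.06 Å for C1-C6 and 2.34 Å for N5-C2 at the transition state of the endo substituted carbon at nitrogen path. Here C1-C6 has made 47% of its change in bond order, and N5-C2 has made 27% of its change in bond order.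

Back at the pairing at carbon, the endo form has lengths of 2.14 Å for C1-C2 and 2.21 Å for N5-C6 at the transition state of the endo substituted carbon at carbon path. In bond order, C1-C2 has made 41% of its change in bond order, and N5-C6 has made 33% of its change in bond order.

The remaining path, exo at nitrogen, comes with lengths of 2.12 Å for C1-C6 and 2.28 Å for N5-C2 at the transition state of the exo substituted carbon at nitrogen path. For this one, C1-C6 has made 43% of its change in bond order, and N5-C2 has made 26% of its change in bond order.

Now the barriers. Unless something else is named, an energy here is an electronic energy at ωB97M-V/def2-TZVP on geometries from B3LYP-D3(BJ)/def2-SVP in the gas phase and a barrier is counted from the separated molecules. The calculation gives a barrier on the exo substituted carbon at carbon path of 11.3 kcal/mol in electronic energy above the separated molecules at ωB97M-V/def2-TZVP//B3LYP-D3(BJ)/def2-SVP in the gas phase. Next stands a barrier on the endo substituted carbon at nitrogen path of 9.3 kcal/mol in electronic energy above the separated molecules at ωB97M-V/def2-TZVP//B3LYP-D3(BJ)/def2-SVP in the gas phase. Then comes a barrier on the endo substituted carbon at carbon path of 10.1 kcal/mol in electronic energy above the separated molecules at ωB97M-V/def2-TZVP//B3LYP-D3(BJ)/def2-SVP in the gas phase. The remaining one is a barrier on the exo substituted carbon at nitrogen path of 11.1 kcal/mol in electronic energy above the separated molecules at ωB97M-V/def2-TZVP//B3LYP-D3(BJ)/def2-SVP in the gas phase. Across all four there is a range of 2.0 kcal/mol between the lowest and the highest value of the barrier in electronic energy above the separated molecules at ωB97M-V/def2-TZVP//B3LYP-D3(BJ)/def2-SVP in the gas phase in the series.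

Back to the opening question, with the two endo paths side by side: the barrier in electronic energy above the separated molecules at ωB97M-V/def2-TZVP//B3LYP-D3(BJ)/def2-SVP in the gas phase of the endo substituted carbon at nitrogen path and that of the endo substituted carbon at carbon path lie 0.8 kcal/mol apart, which counts as about the same. The endo substituted carbon at nitrogen path and the endo substituted carbon at carbon path lie too close to name a winner.

The other pairs of paths still need setting out. Within the pairing at nitrogen, from the exo substituted carbon at nitrogen path to the endo substituted carbon at nitrogen path the barrier in electronic energy above the separated molecules at ωB97M-V/def2-TZVP//B3LYP-D3(BJ)/def2-SVP in the gas phase goes down by 1.8 kcal/mol, from 11.1 kcal/mol to 9.3 kcal/mol. Within the pairing at carbon, the barrier in electronic energy above the separated molecules at ωB97M-V/def2-TZVP//B3LYP-D3(BJ)/def2-SVP in the gas phase on the endo substituted carbon at carbon path, 10.1 kcal/mol, is lower than that on the exo substituted carbon at carbon path, 11.3 kcal/mol. Across the two pairings, from the exo substituted carbon at carbon path to the endo substituted carbon at nitrogen path the barrier in electronic energy above the separated molecules at ωB97M-V/def2-TZVP//B3LYP-D3(BJ)/def2-SVP in the gas phase goes down by 2.0 kcal/mol, from 11.3 kcal/mol to 9.3 kcal/mol. For the exo form at nitrogen and the endo form at carbon, the barrier in electronic energy above the separated molecules at ωB97M-V/def2-TZVP//B3LYP-D3(BJ)/def2-SVP in the gas phase on the exo substituted carbon at nitrogen path, 11.1 kcal/mol, and that on the endo substituted carbon at carbon path, 10.1 kcal/mol, are about the same.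

Where do the transition states stand along their paths? The transition state is early in all four paths. And how do the two new bonds stand to each other in the endo path at nitrogen? C1-C6 is further along than N5-C2 at the transition state of the endo substituted carbon at nitrogen path.

Where do the products end up, for the two pairings and their endo and exo forms? In rising order of the reaction energy in electronic energy between the separate, relaxed molecules of the two sides at ωB97M-V/def2-TZVP//B3LYP-D3(BJ)/def2-SVP in the gas phase: the endo substituted carbon at nitrogen path, -47.8 kcal/mol, and the exo substituted carbon at nitrogen path, -47.8 kcal/mol, about the same; the endo substituted carbon at carbon path, -45.5 kcal/mol, and the exo substituted carbon at carbon path, -45.0 kcal/mol, about the same.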